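A: Start with the drawn reactant, `C[C:2]1(NN)[O:9][CH2:4][CH:3]1N`. It is a ring of four atoms: O9, C2, C3 and C4. C2 carries a methyl group and a hydrazino group. C3 carries an amino group, and C4 is a plain methylene joined to O9.

B: And the products?

A: `[O:9]=[CH2:4]` and `C/[C:2](NN)=[CH:3]\N`. C2-O9 breaks and C4-C3 breaks. C4-O9 rises to a double bond, and C2-C3 rises to a double bond. The reacting atoms are the ring itself.

B: What would one expect from the drawing alone?

A: The forecaster reasoned that a fully even fragmentation of this ring would be disfavoured, so one bond should stretch well ahead of the other. The forecaster argued that the methyl and hydrazino groups on C2 would stabilise positive charge there, while O9 would accept the electron pair of the bond. It reasoned that cleaving C4-C3 at the outset would put charge or radical character on less suitable carbons. So C2-O9 was expected to go before C4-C3.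

B: And the form of the path?

A: The forecaster pictured two stages through a single transition state, with the second cleavage expected to run on after the top. The forecaster judged that the transition state would be central, since one bond should be almost gone there while the other should be largely intact. On the barrier, the forecaster thought that the opening of the small ring and the nitrogen groups would help, but that splitting the carbon-oxygen bond into charges in a vacuum would still be costly.

B: Then follow the path. Conventions before anything else.

A: Two of them: barriers are counted from the minimum at the reactant end of the path; unless something else is named they are given in electronic energy, in the gas phase, at B3LYP-D3(BJ)/def2-SVP, and by bond order is meant the Wiberg bond order in the IAO basis.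

B: Where do the two ring bonds stand near the start of the stretch?

A: Look at the oxygen end of C2 and at the methylene carbon: 2% into the stretch of the path in which the bonds change, the electronic energy at B3LYP-D3(BJ)/def2-SVP in the gas phase stands at 8.7 kcal/mol above the minimum at the reactant end of the path; C4-C3 is 1.53 Å long (bond order 0.99), C2-O9 is 1.66 Å long (0.76).

B: Now move on to the top of the profile. What do the same two bonds show there?

A: 43% into that stretch the energy stands at 34.2 kcal/mol; C4-C3 is 1.65 Å long (bond order 0.79), C2-O9 is 2.31 Å long (0.16).

B: Is that point the saddle?

A: Yes, the transition state lies at 43% of the stretch of the path in which the bonds change. On its position, the blind forecast that the transition state would be central holds: judged by how far the bond changes have come, the transition state is central.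

B: What about the sequence of the two cleavages?

A: The forecast that C2-O9 would change before C4-C3 along the path holds: along the path C2-O9 changes before C4-C3.

B: Does the profile then split into separate phases?

A: Regarding the shape, the forecast that the path would run in two stages does not hold: along the path the bonds change in one stage.

B: How high is the climb?

A: The path's own level yields a barrier in electronic energy above the minimum at the reactant end of the path at B3LYP-D3(BJ)/def2-SVP in the gas phase that comes to 34.2 kcal/mol. A single-point energy on the same geometries leads to a barrier in electronic energy above the minimum at the reactant end of the path at ωB97M-V/def2-TZVP//B3LYP-D3(BJ)/def2-SVP in the gas phase that comes to 36.4 kcal/mol.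

B: And the height set against the forecast?

A: For the height, the blind forecast of 40.0 kcal/mol for the barrier in electronic energy above the minimum at the reactant end of the path at B3LYP-D3(BJ)/def2-SVP in the gas phase was 5.8 kcal/mol too high.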